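`C[C:5](N)=[O:4].C[C:7](=O)[O:9]O`

I start where the forecaster started, with two small molecules and a ring to close. The forecaster pictured a four-membered ring of reacting atoms, built from C5, O4, C7 and O9. It reasoned that an exchange of bonds through so small a ring should be costly, because the orbitals could not line up well. It expected a great deal of bonding to be given away at the crossing point. That was the ground on which the forecaster reasoned toward its barrier.

Then the substituents. The forecaster thought that the amino group on C5 pushes electron density into the carbonyl group. O4 should then be a decent nucleophile toward C7, and C5 should be a poor electrophile for O9. The forecaster judged C7 to be the more electrophilic carbon. It therefore expected the contact of O4 with C7 to be the tighter of the two at the saddle point, and it expected the contact of O9 with C5 to be somewhat wider. The forecaster also reasoned that the conjugation of the amide would be given up and would stay unrecovered in the product. It thought that this should push the transition state toward the product side, and it guessed a late one.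

Now I read the structures myself, before any number. I fix the names: partner A is `C[C:5](N)=[O:4]`, which bears O4 and C5, and partner B is `C[C:7](=O)[O:9]O`, which bears C7 and O9. The whole change is `C[C:5](N)=[O:4].C[C:7](=O)[O:9]O>>C[C:7](=O)[O:4][C:5](C)(N)[O:9]O`. O9-C5 forms. C7-O4 forms. C7-O9 breaks. The acetyl group moves from one oxygen to the other, and the hydroperoxy oxygen ends up on the former carbonyl carbon. The product is `CC(=O)OC(C)(N)OO`. The reacting atoms make a ring of four atoms at the transition state. I commit to that and move on.

Geometry comes next. I take the bond to the amide carbon. The optimised saddle point has an O9-C5 distance of 1.98 Å at the transition state. Here the forecast of 1.95 Å for O9-C5 is 0.03 Å shorter than the calculated value and counts as a hit. I go to the other new bond. In the same structure I find a C7-O4 distance of 1.56 Å. For this contact, the forecast of 1.85 Å for C7-O4 is 0.29 Å longer than the calculated value. For scale, the path ends with a C7-O4 distance of 1.33 Å at the product end of the path. The bond that has to go is next, and it shows a C7-O9 distance of 1.74 Å at the transition state.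

How far has each bond come? I need a convention for that: by bond order is meant the Wiberg bond order in the IAO basis, by charge the IAO charge, at B3LYP-D3(BJ)/def2-SVP. With it in hand I go bond by bond. O9-C5 has made 32% of its change in bond order at the transition state. C7-O4 has made 58% of its change in bond order. C7-O9 has made 53% of its change in bond order. I also want one figure for the set: on average the three forming and breaking bonds stand at 48% of their change in bond order. Where does that put the saddle point on the way from reactants to product? The blind forecast that the transition state would be late does not hold: the saddle point is central.

Charge is the next question. Which partner hands electrons to which? In the calculation, partner A has given up 0.27 e of charge at the transition state. The frontier orbitals are worth a look as well: the gap from the HOMO of partner B to the LUMO of partner A at B3LYP-D3(BJ)/def2-SVP, 8.6 eV, is larger than the gap from the HOMO of partner A to the LUMO of partner B at B3LYP-D3(BJ)/def2-SVP, 6.4 eV.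

Now the price. I state the convention once: the level is ωB97M-V/def2-TZVP//B3LYP-D3(BJ)/def2-SVP in the gas phase and the energies are given in electronic energy, unless something else is named; a barrier is counted from the separated molecules. I split the climb into bending and binding. On the bending side, the electronic distortion energy of partner B at B3LYP-D3(BJ)/def2-SVP in the gas phase, 49.3 kcal/mol, is larger than that of partner A, 14.5 kcal/mol. On the binding side the calculation returns an electronic interaction energy of -30.6 kcal/mol between the two distorted partners at the transition state at B3LYP-D3(BJ)/def2-SVP in the gas phase. Then the climb itself. The geometry level alone yields a barrier of 33.3 kcal/mol in electronic energy above the separated molecules at B3LYP-D3(BJ)/def2-SVP in the gas phase. A second functional on the same geometry gives a barrier of 39.0 kcal/mol in electronic energy above the separated molecules at M06-2X/def2-TZVP//B3LYP-D3(BJ)/def2-SVP in the gas phase. The reference value I keep for the end, and it is a barrier of 37.8 kcal/mol in electronic energy above the separated molecules at ωB97M-V/def2-TZVP//B3LYP-D3(BJ)/def2-SVP in the gas phase. Against that number, the blind forecast of 36.0 kcal/mol for the barrier in electronic energy above the separated molecules at ωB97M-V/def2-TZVP//B3LYP-D3(BJ)/def2-SVP in the gas phase lies 1.8 kcal/mol under the calculated value and counts as a hit.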